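The bonds to be made and broken carry their atom labels in the reaction as drawn: `c1ccc([C:8]#[N+:2][CH2-:3])cc1.FC(F)(F)[C:9]#[CH:4]>>FC(F)(F)[C:9]1=[CH:4][CH2:3][N:2]=[C:8]1c1ccccc1`. Two bonds form, C8-C9 and C3-C4. No bond breaks as drawn, and no atom leaves either partner. C9-C4, the triple bond of the alkyne, drops to a double bond in the same step. As drawn, from left to right, this step is a 1,3-dipolar cycloaddition of a nitrile ylide to an alkyne.

What are the two molecules on the left? The first, `[CH2-:3][N+:2]#[C:8]c1ccccc1`, is the nitrile ylide. Its reacting chain runs through three atoms: C8, N2 and C3. As drawn, the chain holds a triple bond at its C8 end and a single bond at its C3 end. N2 carries a positive formal charge and C3 a negative one. The second molecule, `[CH:4]#[C:9]C(F)(F)F`, is the alkyne, and its two triply bonded carbons are C9 and C4. This partner carries no formal charge.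

What sits on the reacting atoms? C8 bears the phenyl group, and its only other neighbour in the ylide is N2. C3 is a methylene end, with two hydrogens and N2 as its neighbours. C9 bears the trifluoromethyl group. C4 is the terminal carbon of the alkyne and bears one hydrogen.

Which end meets which? The new bond C8-C9 joins the carbon that bears the phenyl group to the carbon that bears the trifluoromethyl group, so each of these two atoms carries a group other than hydrogen. The new bond C3-C4 joins the methylene end to the alkyne carbon that bears hydrogen.

What does the product look like? It is `FC(F)(F)[C:9]1=[CH:4][CH2:3][N:2]=[C:8]1c1ccccc1`. The atoms C8, N2, C3, C4 and C9 make up a ring of five atoms. This ring holds two double bonds as drawn: one between C9 and C4, the other at N2, which joins it to C8. C3 is the one ring atom with no double bond, and it is still a methylene group. The phenyl group stays on C8, the trifluoromethyl group stays on C9, and C4 keeps its hydrogen. The formal charges of the ylide are gone from the drawing of the product.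

A bond's progress is the share made of its change in Wiberg bond order from end to end of the path; the energies, electronic, in the gas phase, at B3LYP-D3(BJ)/def2-SVP, count from the complex of the two partners. This step's barrier is 3.2 kcal/mol and its reaction energy -93.2 kcal/mol. The saddle point in numbers: C8-C9 2.51 Å (bond order 0.17) and C3-C4 2.52 Å (bond order 0.19).

At the saddle point the two forming bonds have come 16% of their way on the mean; its class, 46 steps computed alike, has a median of 16%, with eight of ten from 14% to 20%: this step lies inside that span. Up to a reaction energy of -91.5 kcal/mol, their median, these steps make up the more downhill half, with saddle points at a median of 16%; the other half at 17%: in this class the two halves do not part clearly; this step is of the more downhill half. Its class beside two others computed alike, in the order of their median reaction energies; each gives that median and the median of how far the bonds have come at the saddle points: this step's own class, 46 steps: -91.5 kcal/mol, 16%; 434 steps of the kind a 1,3-dipolar cycloaddition of an azide to an alkene: -21.0 kcal/mol, 35%; 42 steps of the kind a Chugaev elimination: +2.6 kcal/mol, 45%.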